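How high is the barrier when these two ketenes join, and how far does that figure depend on the kind of calculation behind it?

Let us start from the drawing, `O=[C:3]=[CH:7]Br.CC(C(C)C)=[C:5]=[O:2]>>C/C(C(C)C)=[C:5]1\[C@H:7](Br)[C:3](=O)[O:2]1`, and from what sits on and next to the reacting atoms. As drawn, from left to right, this step is a [2+2] cycloaddition of two ketenes to a 4-alkylidene beta-lactone (the diketene type).

In `O=[C:3]=[CH:7]Br`, the ketene carbon C3 carries a terminal oxygen atom and is double-bonded to C7, and C7 carries a bromine atom and one hydrogen. In `CC(C(C)C)=[C:5]=[O:2]`, the ketene carbon C5 is double-bonded to O2 on one side and, on the other, to an unlabelled carbon that carries a methyl group and an isopropyl group. Those two alkyl groups stand one carbon out from C5, and C5 itself has no substituent beyond its two double bonds. Each molecule brings one reacting double bond: C7-C3 in the bromine-bearing ketene and C5-O2 in the other ketene.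

Two bonds form between the molecules. C7-C5 forms, joining the carbon that holds the bromine to the ketene carbon of the alkyl-bearing partner. C3-O2 forms, joining the ketene carbon of the bromine-bearing partner to the oxygen of the other. C7-C3 drops to a single bond, and C5-O2 drops to a single bond.

The product, `C/C(=[C:5]1/[O:2][C:3](=O)[C@H:7]1Br)C(C)C`, holds a new four-membered ring with one oxygen in it. Within that ring, C3 now bears its carbonyl oxygen and O2, C7 bears the bromine and the hydrogen as a drawn stereocentre, and C5 bears O2 and an exocyclic double bond to the carbon with the methyl and isopropyl groups.

Barriers from the separated molecules, in electronic energy, in the gas phase, on geometries optimised at B3LYP-D3(BJ)/def2-SVP. From B3LYP-D3(BJ)/def2-SVP to ωB97M-V/def2-TZVP this step's barrier goes from 18.4 kcal/mol to 20.8 kcal/mol: by +2.4 kcal/mol. Eight of ten of the 266 steps of its class computed alike show a move between +0.7 kcal/mol and +3.4 kcal/mol, with a median of +2.4 kcal/mol: this step lies inside that span. The barrier at B3LYP-D3(BJ)/def2-SVP with the class's median added came within 1.7 kcal/mol of the barrier at ωB97M-V/def2-TZVP in eight of ten or more of these steps: allow for as much on a next step of the class. Held against this step: the sum, 20.8 kcal/mol, lies 0.0 kcal/mol from the barrier at ωB97M-V/def2-TZVP, 20.8 kcal/mol: inside the allowance.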